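`CCC[C:2]1=[C:1](C)[CH2:9][C:3](=[O:4])[CH2:5]1`

A: Start with the groups. C1 carries a methyl group and C2 a propyl group, and a ring double bond joins these two carbons. C9 and C5 are methylene groups. C9 hangs on C1, C5 hangs on C2, and both are bonded to the carbonyl carbon C3, which holds O4.

B: How large is the ring?

A: The ring as drawn has five atoms.

B: Write the step out.

A: The step as drawn is `CCC[C:2]1=[C:1](C)[CH2:9][C:3](=[O:4])[CH2:5]1>>CCC[C:2]([C:1](C)=[CH2:9])=[CH2:5].[C-:3]#[O+:4]`. As drawn, from left to right, this step is a cheletropic loss of carbon monoxide from a cyclic ketone to a diene.

B: Which bonds have to change?

A: C9-C3 and C5-C3 break. C9-C1 rises to a double bond and C2-C5 rises to a double bond, while C1-C2 drops to a single bond. C3-O4 goes from the double bond of the ring carbonyl to the triple bond of carbon monoxide.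

B: What becomes of the substituents?

A: The methyl group stays on C1 and the propyl group stays on C2. C9 and C5 end as the terminal methylene groups of the diene.

B: What did the forecaster make of the course of the step from the structures alone?

A: The forecaster reasoned that one atom would be leaving from the ends of a four-carbon chain. It expected a single coordinated event, with one transition state and no intermediate.

B: Would one of the two bonds to C3 run ahead of the other?

A: The forecaster judged the methyl and propyl groups to be simple donors of comparable strength. It concluded that neither side would gain a decisive advantage, and it expected the two bonds to lengthen in step.

B: Where on the path would the transition state sit?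

A: The forecaster reasoned that the ring would have to open considerably before the new bonds could form. It concluded that the transition state would lie roughly midway, with both bonds to C3 stretched but still present.

B: And the height of the climb?

A: The forecaster argued that the barrier would come from breaking two carbon-carbon bonds at once, and it guessed a figure from that.

B: Then let us walk the path. Which energies and bond orders are we reading?

A: Unless something else is named, an energy here is an electronic energy at B3LYP-D3(BJ)/def2-SVP in the gas phase, and a barrier is counted from the minimum at the reactant end of the path. Charges are IAO charges and bond orders are Wiberg bond orders in the IAO basis.

B: How many stages does the path have?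

A: The blind forecast that the path would run in one stage holds: the path has a single stage.

B: What do the two bonds to C3 look like near the crest?

A: Within the ring, 51% into the stretch of the path in which the bonds change, the electronic energy at B3LYP-D3(BJ)/def2-SVP in the gas phase stands at 56.7 kcal/mol above the minimum at the reactant end of the path; C9-C3 is 2.11 Å long (bond order 0.42), C5-C3 is 2.10 Å long (0.43).

B: How high is the crest itself?

A: The climb comes out as a barrier of 56.7 kcal/mol in electronic energy above the minimum at the reactant end of the path at B3LYP-D3(BJ)/def2-SVP in the gas phase. Beside it stands a barrier of 58.8 kcal/mol in electronic energy above the minimum at the reactant end of the path at ωB97M-V/def2-TZVP//B3LYP-D3(BJ)/def2-SVP in the gas phase. Now the height: the blind forecast of 48.0 kcal/mol for the barrier in electronic energy above the minimum at the reactant end of the path at B3LYP-D3(BJ)/def2-SVP in the gas phase lies 8.7 kcal/mol under the calculated value.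

B: Where exactly does the transition state lie?

A: The transition state lies at 52% of the stretch of the path in which the bonds change. As for its place, the blind forecast that the transition state would be central holds: judged by how far the bond changes have come, the transition state is central.

B: Do the two bonds to C3 go one after the other?

A: C9-C3 is half changed at 46% of the stretch of the path in which the bonds change, and C5-C3 is half changed at 47% of that stretch. The blind forecast that the two bonds would change together along the path holds: along the path C9-C3 and C5-C3 change together.

B: Further on, what remains of the two bonds to C3?

A: Around C3, 99% into the stretch of the path in which the bonds change, the electronic energy at B3LYP-D3(BJ)/def2-SVP in the gas phase stands at 40.2 kcal/mol above the minimum at the reactant end of the path; C9-C3 is 2.69 Å long (bond order 0.05), C5-C3 is 2.67 Å long (0.06). At 99% of that stretch the path is not yet at its end: the energy there lies 8.1 kcal/mol above the minimum at the product end of the path. The calculation gives a reaction energy in electronic energy between the minima at the two ends of the path at B3LYP-D3(BJ)/def2-SVP in the gas phase that comes to 32.1 kcal/mol. With the geometries unchanged, a better level, ωB97M-V/def2-TZVP, gives this step a reaction energy of +27.5 kcal/mol.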